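Start with what sits on the reacting atoms in `Cc1ccc(/[CH:8]=[CH:7]\[CH2:2][B:4](C)C)cc1>>Cc1ccc([C@@H:8]([B:4](C)C)[CH:7]=[CH2:2])cc1`: B4 carries two methyl groups and is bound to the methylene carbon C2. C2 has two hydrogens, and its other neighbour is C7. C7 bears one hydrogen and is double-bonded to C8. C8 bears one hydrogen and a para-tolyl group. As drawn, from left to right, this step is a 1,3-borotropic shift of an allylboron compound.

Note for later, the reactant in plain terms: a neutral borane, with B4 bound to three carbons and no formal charge on any atom. The C7-C8 double bond is drawn cis, with the tolyl group on C8 and C2 on C7 standing on the same side.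

Now the bookkeeping. One bond forms and one breaks. B4-C8 forms and B4-C2 breaks, so boron passes from one end of the three-carbon unit C2, C7, C8 to the other. C2-C7 rises to a double bond, and C7-C8 drops to a single bond. The two methyl groups on B4 and the tolyl group appear on no list of changes: they stand in the product as they stood in the reactant.

What is new in the product: a terminal vinyl group, with C2 as its methylene end, and a boron-bearing C8. C8 now carries B4, the tolyl group, C7 and one hydrogen, four different groups, so it is a stereocentre, drawn as a single enantiomer. The reactant, as drawn, has no stereocentre.

Electronic energies in the gas phase, barriers from the reactant at its lowest located minimum; both levels on geometries from B3LYP-D3(BJ)/def2-SVP. At B3LYP-D3(BJ)/def2-SVP this step's barrier is 16.8 kcal/mol, at ωB97M-V/def2-TZVP 13.8 kcal/mol: a move by -3.0 kcal/mol. Eight of ten of the 47 steps of its class computed alike show a move between -2.9 kcal/mol and -0.9 kcal/mol, with a median of -1.5 kcal/mol: this step lies under the lower end of that span. What to allow for on a next step of this class computed alike: 1.4 kcal/mol around the barrier at B3LYP-D3(BJ)/def2-SVP with the class's median added, as in eight of ten or more of these steps. Tried on this step: 15.3 kcal/mol expected, 13.8 kcal/mol found at ωB97M-V/def2-TZVP: off by 1.5 kcal/mol, outside the allowance.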